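`c1ccc([C:4]2=[CH:9][C@H:1]([SiH3:2])[CH:5]=[CH:6]2)cc1`

Two bonds to track: Si2-C5 forms, Si2-C1 breaks. The whole step as drawn: `c1ccc([C:4]2=[CH:9][C@H:1]([SiH3:2])[CH:5]=[CH:6]2)cc1>>c1ccc([C:4]2=[CH:6][C@@H:5]([SiH3:2])[CH:1]=[CH:9]2)cc1`. The ring has five carbons, and the phenyl group stands on C4 on both sides of the arrow. The silyl group stands on C1 on the left and on C5 on the right, and C1 and C5 are neighbours in the ring. The double bonds of the ring change places as well: C1-C9 rises to a double bond, C6-C4 rises to a double bond, C5-C6 drops to a single bond and C4-C9 drops to a single bond.

The step drawn here, read from left to right, is a [1,5]-sigmatropic shift of a silyl group around a cyclopentadiene ring. The two sides of this step are mirror images of one molecule, which a drawing without stereo marks does not show: the step is degenerate.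

Open questions, for later me. How high does the saddle point stand above the reactant? What does that height become when bare electronic energy gives way to another kind of energy? What do the treatment of the low modes and the standard state do to it? Where does the step end up?

One convention for these notes: what follows is electronic energy at ωB97M-V/def2-TZVP on geometries from B3LYP-D3(BJ)/def2-SVP in the gas phase wherever nothing else is named, with each barrier counted from the reactant at its lowest located minimum.

Start with the bare electronic energy, where the climb comes out as a barrier of 12.9 kcal/mol above the reactant at its lowest located minimum, in electronic energy at ωB97M-V/def2-TZVP//B3LYP-D3(BJ)/def2-SVP in the gas phase. The next kind on the ladder carries the zero-point energy, and there the calculation has a barrier of 12.7 kcal/mol above the reactant at its lowest located minimum, in electronic energy with zero-point energy at ωB97M-V/def2-TZVP//B3LYP-D3(BJ)/def2-SVP in the gas phase.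

The enthalpy of activation is the enthalpy difference between the saddle point and the reactant, meaning the electronic energy difference corrected for zero-point and thermal motion. For this step the enthalpy version is a barrier of 12.3 kcal/mol above the reactant at its lowest located minimum, in enthalpy at ωB97M-V/def2-TZVP//B3LYP-D3(BJ)/def2-SVP in the gas phase.

Harmonic free energy is the next rung, and the same saddle point stands at a barrier of 13.4 kcal/mol above the reactant at its lowest located minimum, in free energy (harmonic, 1 atm) at ωB97M-V/def2-TZVP//B3LYP-D3(BJ)/def2-SVP in the gas phase. With the low modes treated after Grimme, the step has a barrier of 13.3 kcal/mol above the reactant at its lowest located minimum, in free energy (low modes after Grimme, 1 atm) at ωB97M-V/def2-TZVP//B3LYP-D3(BJ)/def2-SVP in the gas phase.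

The standard state is the final switch on the list. The harmonic treatment then gives a barrier of 13.4 kcal/mol above the reactant at its lowest located minimum, in free energy (harmonic, 1 M) at ωB97M-V/def2-TZVP//B3LYP-D3(BJ)/def2-SVP in the gas phase. The Grimme treatment gives a barrier of 13.3 kcal/mol above the reactant at its lowest located minimum, in free energy (low modes after Grimme, 1 M) at ωB97M-V/def2-TZVP//B3LYP-D3(BJ)/def2-SVP in the gas phase.

That leaves the question of where the step leads. The step has a -0.1 kcal/mol reaction energy between the minima at the two ends of the path, in electronic energy at ωB97M-V/def2-TZVP//B3LYP-D3(BJ)/def2-SVP in the gas phase. The calculation finds a -0.1 kcal/mol reaction energy between the minima at the two ends of the path, in electronic energy at B3LYP-D3(BJ)/def2-SVP in the gas phase.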